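Start with the anion `COC[CH2:7][C:5](=[O:2])[N-:9][O:8][C:3](C)=O`. N9 carries the negative charge as drawn. It is bonded to the carbonyl carbon C5 on one side and to O8 on the other, and O8 is in turn bonded to C3, the carbonyl carbon of an acetyl group. C5 also carries its carbonyl oxygen O2 and the methylene carbon C7, which opens a short chain ending in a methoxy group. Nothing in the chain past C7 is touched in the drawing.

Here is the whole change as drawn: `COC[CH2:7][C:5](=[O:2])[N-:9][O:8][C:3](C)=O>>COC[CH2:7][N:9]=[C:5]=[O:2].C[C:3](=O)[O-:8]`. As drawn, from left to right, this step is a Lossen rearrangement of an O-acyl hydroxamate anion to an isocyanate and a carboxylate ion.

Reading the two sides against each other, one bond forms and two break. C7-N9 forms, C7-C5 breaks and N9-O8 breaks. C5-N9 rises to a double bond, so C5 ends up between N9 and O2 in the isocyanate `COC[CH2:7][N:9]=[C:5]=[O:2]`. O8 leaves with C3 as the carboxylate ion `C[C:3](=O)[O-:8]`. The chain on C7 now hangs on N9, and the negative charge as drawn has gone from N9 to O8.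

The level here is B3LYP-D3(BJ)/ma-def2-SVP (with p functions on hydrogen) in a conductor-like polarizable continuum model of water and the kind of energy electronic energy, save where another is named; a barrier is measured from the minimum at the reactant end of the path; the geometries were optimised in that medium too. For the bonds, by bond order is meant the Wiberg bond order in the IAO basis. The atoms to watch are C7, N9 and O8. In the calculation, once 24% of the stretch of the path in which the bonds change lies behind, the electronic energy at B3LYP-D3(BJ)/ma-def2-SVP (with p functions on hydrogen) in a conductor-like polarizable continuum model of water has come to 21.2 kcal/mol above the minimum at the reactant end of the path; C7-N9 measures 2.21 Å (bond order 0.10), C7-C5 measures 1.59 Å (0.83), N9-O8 measures 1.95 Å (0.56).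

C7 shifts from C5 to N9 along this path. Where does the transition state lie? The transition state lies at 44% of the stretch of the path in which the bonds change. How high is that point? The calculation gives a 28.2 kcal/mol barrier at B3LYP-D3(BJ)/ma-def2-SVP (with p functions on hydrogen) in a conductor-like polarizable continuum model of water, in electronic energy, above the minimum at the reactant end of the path. Beside it stands a 30.9 kcal/mol barrier at ωB97M-V/def2-TZVP//B3LYP-D3(BJ)/ma-def2-SVP (with p functions on hydrogen) in a conductor-like polarizable continuum model of water, in electronic energy, above the minimum at the reactant end of the path.

C7-N9, C7-C5 and N9-O8 are the three bonds that form or break. Do they change together or one after the other? Along the path N9-O8 changes before C7-N9, and along the path N9-O8 changes before C7-C5. How far along the stretch does each bond make its change? N9-O8 has made half of its change by 31% of the stretch of the path in which the bonds change, C7-C5 has made half of its change by 48% of that stretch, and C7-N9 has made half of its change by 57% of that stretch. Judged by the bond orders, where does the transition state stand? Early or late is judged here by the bond orders: on average the three forming and breaking bonds have come 50% of their way at the transition state (early under 40%, late over 60%), which makes it central; the place on the way, in per cent of the stretch, is a second measure.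

Back to C7 and N9. On the computed path, once 96% of the stretch of the path in which the bonds change lies behind, the electronic energy at B3LYP-D3(BJ)/ma-def2-SVP (with p functions on hydrogen) in a conductor-like polarizable continuum model of water has come to 10.3 kcal/mol below the minimum at the reactant end of the path; C7-N9 measures 1.53 Å (bond order 0.87), C7-C5 measures 2.13 Å (0.06), N9-O8 measures 2.74 Å (0.01). The path goes on beyond the point at 96% of that stretch: the energy there is still 22.7 kcal/mol above the minimum at the product end of the path. The whole step carries a -33.0 kcal/mol reaction energy at B3LYP-D3(BJ)/ma-def2-SVP (with p functions on hydrogen) in a conductor-like polarizable continuum model of water, in electronic energy, between the minima at the two ends of the path.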